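`C1COC([C:9]#[N+:8][S-:3])O1.C[C:5](C)=[N:2]C(F)(F)F`

Two bonds have to be made, C9-N2 and S3-C5, in `C1COC([C:9]#[N+:8][S-:3])O1.C[C:5](C)=[N:2]C(F)(F)F>>C[C:5]1(C)[S:3][N:8]=[C:9](C2OCCO2)[N:2]1C(F)(F)F`. None has to be broken outright. The drawing also points to two old bonds: C9-N8 is drawn triple on the left and double on the right, and N2-C5, drawn double on the left, drops to a single bond.

Check the atoms one at a time. In `[S-:3][N+:8]#[C:9]C1OCCO1` the chain runs S3, N8, C9: S3 is drawn with a minus sign, N8 with a plus sign, and C9 carries a ring with two oxygens. That ring is drawn with five atoms, and it stands unchanged on the right. In `C[C:5](C)=[N:2]C(F)(F)F` C5 carries two methyl groups and N2 carries the trifluoromethyl group. The drawing pairs C9 with N2 and S3 with C5, so a ring closes. The product `C[C:5]1(C)[S:3][N:8]=[C:9](C2OCCO2)[N:2]1C(F)(F)F` holds that new ring of five atoms beside the old one. Its members are S3, N8, C9, N2 and C5.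

As drawn, from left to right, this step is a 1,3-dipolar cycloaddition of a nitrile sulfide to an imine.

A drawing carries no energy, so the terms of the count must be stated before anything is believed. Here, unless something else is named, barriers are counted from the complex of the two partners and given in electronic energy, in the gas phase, at B3LYP-D3(BJ)/def2-SVP. Likewise, by bond order is meant the Wiberg bond order in the IAO basis, by charge the IAO charge.

Start with the atoms that have to meet: how far apart do C9 and N2 stand, and S3 and C5? Once 1% of the stretch of the path in which the bonds change lies behind, the electronic energy at B3LYP-D3(BJ)/def2-SVP in the gas phase has come to 4.6 kcal/mol above the complex of the two partners; C9-N2 measures 2.46 Å (bond order 0.06), S3-C5 measures 3.12 Å (0.06).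

How high is the pass that the two partners have to cross? The calculation finds a barrier that comes to 9.7 kcal/mol above the complex of the two partners, in electronic energy at B3LYP-D3(BJ)/def2-SVP in the gas phase. Beside it stands a barrier that comes to 12.8 kcal/mol above the complex of the two partners, in electronic energy at ωB97M-V/def2-TZVP//B3LYP-D3(BJ)/def2-SVP in the gas phase.

And where on the way does that transition state lie? The transition state is reached at 31% of the stretch of the path in which the bonds change. What do the bond orders of the two forming bonds say of its position? The two forming bonds have made 28% of their change in bond order at the transition state, on average: by that measure (under 40% early, over 60% late) it is early; where it lies on the way, in per cent of the stretch, is another measure. The path has a single stage.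

What do C9-N2 and S3-C5 measure on the other side of the transition state, and what is the energy there? Once 97% of the stretch of the path in which the bonds change lies behind, the electronic energy at B3LYP-D3(BJ)/def2-SVP in the gas phase has come to 24.3 kcal/mol below the complex of the two partners; C9-N2 measures 1.45 Å (bond order 0.98), S3-C5 measures 1.89 Å (0.91).

Careful here: the point at 97% of that stretch is not the path's end: its energy stands 3.6 kcal/mol above the minimum at the product end of the path. The step as a whole has a reaction energy of -27.9 kcal/mol between the minima at the two ends of the path, in electronic energy at B3LYP-D3(BJ)/def2-SVP in the gas phase.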